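`Br[c:2]1o[cH:9][cH:6][cH:1]1.COC(=O)[C:7](F)=[CH2:8]`

Two new bonds have to be made: C2-C7 forms and C9-C8 forms, and no bond is broken outright. The reactants are the bromofuran `Br[c:2]1o[cH:9][cH:6][cH:1]1` and the fluoroacrylate ester `COC(=O)[C:7](F)=[CH2:8]`. C2 carries the bromine and is joined to the ring oxygen; C9 is the other carbon next to that oxygen. C7 carries the fluorine and the ester group, and C8 is the methylene end of the alkene. Within the furan, C2-C1 drops to a single bond and C6-C9 drops to a single bond, while C1-C6 rises to a double bond. In the alkene, C7-C8 drops to a single bond. The product `COC(=O)[C@@:7]1(F)[C@:2]2(Br)O[C@@H:9]([CH:6]=[CH:1]2)[CH2:8]1` is an oxygen-bridged bicycle in which bromine and fluorine stand on neighbouring carbons. At the saddle point the reacting atoms form a ring of six atoms, in the endo arrangement with the ester carbonyl s-cis to the C7-C8 double bond.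

The saddle point and the minima on both sides were optimised once, and every other level is a single point on those structures. How high is the barrier at each level, and what reaction energy goes with it? As for the convention, the level is B3LYP-D3(BJ)/def2-SVP in the gas phase and the energies are given in electronic energy, unless something else is named; a barrier is counted from the separated molecules.

For the climb to the saddle point, keeping the structures of the saddle point and of the minima on both sides as B3LYP-D3(BJ)/def2-SVP gave them, the barrier in electronic energy above the separated molecules in the gas phase is 15.1 kcal/mol at B3LYP-D3(BJ)/def2-SVP, 23.8 kcal/mol at B3LYP/6-31G(d), 13.9 kcal/mol at B3LYP-D3(BJ)/6-31G(d) and 22.4 kcal/mol at ωB97X-D/def2-TZVP.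

The reaction energies come next. The geometry's own level yields a reaction energy of -10.5 kcal/mol in electronic energy between the separate, relaxed molecules of the two sides at B3LYP-D3(BJ)/def2-SVP in the gas phase. A single point then returns a reaction energy of -3.9 kcal/mol in electronic energy between the separate, relaxed molecules of the two sides at B3LYP/6-31G(d)//B3LYP-D3(BJ)/def2-SVP in the gas phase. With the dispersion term the calculation finds a reaction energy of -13.3 kcal/mol in electronic energy between the separate, relaxed molecules of the two sides at B3LYP-D3(BJ)/6-31G(d)//B3LYP-D3(BJ)/def2-SVP in the gas phase. The remaining level has a reaction energy of -10.7 kcal/mol in electronic energy between the separate, relaxed molecules of the two sides at ωB97X-D/def2-TZVP//B3LYP-D3(BJ)/def2-SVP in the gas phase.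

The shifts against the geometry's own level are taken in the same order of levels. In electronic energy in the gas phase, the change from B3LYP-D3(BJ)/def2-SVP to B3LYP/6-31G(d)//B3LYP-D3(BJ)/def2-SVP raises the barrier, counted from the separated molecules, by 8.6 kcal/mol. In electronic energy in the gas phase, the change from B3LYP-D3(BJ)/def2-SVP to B3LYP-D3(BJ)/6-31G(d)//B3LYP-D3(BJ)/def2-SVP lowers the barrier, counted from the separated molecules, by 1.2 kcal/mol. In electronic energy in the gas phase, the change from B3LYP-D3(BJ)/def2-SVP to ωB97X-D/def2-TZVP//B3LYP-D3(BJ)/def2-SVP raises the barrier, counted from the separated molecules, by 7.2 kcal/mol.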